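Read the drawing for the groups at the reacting atoms: `N[C:3](O)=[CH2:4].C[CH2:8][CH2:6]N>>C/[CH:8]=[CH:6]\N.N[CH:3](O)[CH3:4]`. Sorted by what happens to the bonds, this step stands with steps that start from two molecules, from a public data set, recomputed at one level, in which likewise two carbon-hydrogen bonds form, two carbon-hydrogen bonds break, a carbon-carbon single bond becomes a double bond and a carbon-carbon double bond becomes a single bond. For the class it counts which bonds change and which of them share an atom, nothing else in the molecules; no member has more than 10 non-hydrogen atoms.

On the left stands `[CH2:4]=[C:3](N)O`, a two-carbon alkene. C3 carries an amino group and a hydroxyl group, and its partner C4 is a bare methylene end. The other molecule, `C[CH2:8][CH2:6]N`, is propylamine, a saturated chain of three carbons. C6 carries the amino group and, among its hydrogens, H6. The neighbouring carbon, C8, carries the methyl group and, among its hydrogens, H8. The alkene takes up two hydrogens from the amine chain. H6 leaves C6 for C3: H6-C6 breaks and C3-H6 forms. H8 leaves C8 for C4: H8-C8 breaks and C4-H8 forms. C3-C4 drops to a single bond, and C6-C8 rises to a double bond. At the saddle point the reacting atoms form a ring of six atoms, with both of these hydrogens in it. The new double bond in `C/[CH:8]=[CH:6]\N` carries the amino group on C6 and the methyl group on C8, with one hydrogen on each. In `[CH3:4][CH:3](N)O`, C3 now bears the amino group, the hydroxyl group, the former H6 and C4, which has become a methyl group.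

In this class two molecules meet at the saddle point; level, geometries and harmonic frequencies: B3LYP-D3(BJ)/def2-SVP, gas phase; both barriers count from the separated molecules. Zero-point energy is what a molecule's vibrations keep at absolute zero; a barrier takes in its change from starting point to saddle point. A correction of -3.1 kcal/mol leads from this step's barrier of 49.2 kcal/mol in electronic energy to 46.1 kcal/mol with zero-point energy. Among 74 steps of this class the correction runs from -4.0 kcal/mol to -2.7 kcal/mol in four cases of five, with -3.3 kcal/mol as its median; the step told here lies inside that range. With only the electronic barrier of a further step in hand: take off 3.3 kcal/mol, keep 0.7 kcal/mol as margin; at least four of five counted steps lay inside. 49.2 kcal/mol less 3.3 kcal/mol leaves 45.9 kcal/mol; computed: 46.1 kcal/mol; the gap, 0.2 kcal/mol, lies inside the margin. On the same geometries the more reliable ωB97M-V/def2-TZVP gives this step an electronic barrier of 59.0 kcal/mol.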